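`[H]/N=[CH:9]/[C:6](O)=[CH:1]\[NH:3]C`

What barrier does this step have, and what margin do I keep on a further step of its kind?

Start from the ring of four atoms at the saddle point, N3, C1, C6 and C9, in which all the bonds change, and from the step as drawn: `[H]/N=[CH:9]/[C:6](O)=[CH:1]\[NH:3]C>>[H]/N=[CH:9]/[NH:3]C.O[C:6]#[CH:1]`. This step is classed by the bonds that change in it: a carbon-nitrogen bond forms, a carbon-carbon bond breaks, a carbon-nitrogen bond breaks and a carbon-carbon double bond becomes a triple bond; the other members are steps that start from one molecule, taken from a public data set and computed anew, that share this pattern. In the steps of one class the same bonds change and the same ones share an atom; the members have at most 10 non-hydrogen atoms.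

The reactant is one open chain with seven non-hydrogen atoms. An imine nitrogen bearing a hydrogen is double-bonded to C9, which carries one hydrogen and is joined to C6. C6 bears a hydroxyl group and is double-bonded to C1. C1 carries one hydrogen and is joined to N3, an amine nitrogen with one hydrogen and a methyl group. N3 and C9 are linked only through C1 and C6. In the step N3-C9 forms, while C6-C9 and N3-C1 both break, and C6-C1 rises to a triple bond. The one molecule gives two. The new amidine holds the N3-C9 bond: C9 now bears the imine nitrogen, N3 and one hydrogen, and N3 bears C9 where it bore C1. The new alkyne has the triple bond C6-C1, with the hydroxyl group on C6 and one hydrogen on C1.

The two barriers told here count from the minimum at the reactant end of the path; in this class one molecule passes through the saddle point; all at B3LYP-D3(BJ)/def2-SVP in the gas phase, the geometries and harmonic frequencies too. The zero-point energy is the vibrational energy left at absolute zero; the saddle point's share less the starting point's is added to the electronic barrier. With zero-point energy the barrier of this step reads 91.7 kcal/mol, in electronic energy 94.6 kcal/mol: they differ by the correction, -2.9 kcal/mol. In the 50 steps counted for this class the median correction is -2.8 kcal/mol, four in five from -3.8 kcal/mol to -2.2 kcal/mol; this step's correction lies inside that range. With 2.8 kcal/mol taken off, the electronic barrier met the barrier with zero-point energy within 1.0 kcal/mol in at least four of five counted steps; the same serves for a further step of the class. On this step the rule predicts 91.8 kcal/mol, the calculation finds 91.7 kcal/mol, 0.1 kcal/mol away, inside the margin.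

How often such an estimate holds was counted on some computed cases of the class; for further cases it may hold less often.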